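`COC(OC)[C:4]([N-:1][N+:9]#[C:8]C)=[O:2]`

Start with what sits on the reacting atoms. C8 carries a methyl group and is joined by a triple bond to N9, which bears the formal plus charge. N9 is bonded to N1, which bears the formal minus charge. N1 sits on the carbonyl carbon C4, and C4 also holds the carbonyl oxygen O2 and a carbon with two methoxy groups and one hydrogen.

The reaction as drawn is `COC(OC)[C:4]([N-:1][N+:9]#[C:8]C)=[O:2]>>COC(OC)[c:4]1[n:1][n:9][c:8](C)[o:2]1`. As drawn, from left to right, this step is a ring closure of an N-acyl nitrile imine to a 1,3,4-oxadiazole.

The chain runs from O2 through C4, N1 and N9 to C8, so joining its two ends closes a ring. The new bond is C8-O2, which ties the carbonyl oxygen to the carbon with the methyl group. The drawn product has a five-membered ring with two nitrogens and one oxygen in it, and it carries neither formal charge. C4 and C8 become the two ring carbons, and O2 the ring oxygen. In the drawing, N1-C4 rises to a double bond and C4-O2 drops to a single bond. C8-N9 is drawn triple on the left and as a ring bond on the right. The methyl group stays on C8 and the carbon with the two methoxy groups stays on C4 on both sides.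

Now to the calculation. What follows is electronic energy at B3LYP-D3(BJ)/def2-SVP in the gas phase wherever nothing else is named, with each barrier counted from the minimum at the reactant end of the path. By bond order is meant the Wiberg bond order in the IAO basis.

Where does the transition state lie? The transition state comes at 25% of the stretch of the path in which the bonds change. Look at C8-O2 there: 25% into the stretch of the path in which the bonds change, the electronic energy at B3LYP-D3(BJ)/def2-SVP in the gas phase stands at 6.2 kcal/mol above the minimum at the reactant end of the path; C8-O2 is 2.34 Å long (bond order 0.21).

How high is the climb to that point? The calculation finds a barrier in electronic energy above the minimum at the reactant end of the path at B3LYP-D3(BJ)/def2-SVP in the gas phase that comes to 6.2 kcal/mol. Beside it stands a barrier in electronic energy above the minimum at the reactant end of the path at ωB97M-V/def2-TZVP//B3LYP-D3(BJ)/def2-SVP in the gas phase that comes to 4.4 kcal/mol.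

How far has the bond change come at the transition state? Judged by how far the bond change has come at the transition state, 15% (under 40% early, over 60% late), the transition state is early; the per cent of the stretch says where it lies on the way, which is another measure. The path runs in one stage.

At what point of the stretch has C8-O2 gone through half of its change? C8-O2 reaches half of its change at 62% of the stretch of the path in which the bonds change.

Then turn to O2 and C8, the two atoms of the new bond. For C8-O2 once more: 74% into the stretch of the path in which the bonds change, the electronic energy at B3LYP-D3(BJ)/def2-SVP in the gas phase stands at 6.5 kcal/mol below the minimum at the reactant end of the path; C8-O2 is 1.75 Å long (bond order 0.72).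

The point at 74% of that stretch is not the path's end: its energy stands 25.3 kcal/mol above the minimum at the product end of the path. The step has a -31.8 kcal/mol reaction energy in electronic energy between the minima at the two ends of the path at B3LYP-D3(BJ)/def2-SVP in the gas phase. B3LYP-D3(BJ)/def2-SVP puts this step's reaction energy too high: on the same geometries ωB97M-V/def2-TZVP gives -40.6 kcal/mol.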